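Start at the reactant end of the path, where every bond still stands as drawn on the left. Here is the whole reaction: `[CH2:3]=[O+:6][O-:5].CO[C:7]1=[CH:4]CCC1=O>>CO[C@:7]12C(=O)CC[C@H:4]1[O:5][O:6][CH2:3]2`. The step drawn here, read from left to right, is a 1,3-dipolar cycloaddition of a carbonyl oxide to an alkene.

Take the smaller partner to begin with. It is a chain of three heavy atoms: the methylene carbon C3 is double-bonded to O6, O6 carries the positive charge, and O6 is joined to O5, which carries the negative charge. You can check that the two formal charges cancel. The other partner is a five-membered ring that holds a ketone and a methoxy group. The methoxy group stands on C7, the ring atom next to the ketone carbon. C7 is double-bonded to C4, and C4 carries one hydrogen.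

Now read the right-hand side, and you can name what has to change. C3-C7 forms, and O5-C4 forms. C3-O6 drops to a single bond, and C7-C4 drops to a single bond. The new ring runs through C3, O6, O5, C4 and C7, and it shares C4 and C7 with the old ring. The ketone and the methoxy group stay in their places, and O5 and O6 stay joined to each other.

You need a yardstick for the energies and the bonds. Here it is: what follows is electronic energy at B3LYP-D3(BJ)/def2-SVP in the gas phase wherever nothing else is named, with each barrier counted from the complex of the two partners. Also, bond orders are Wiberg bond orders in the IAO basis.

Now keep your eye on C3-C7 and O5-C4. 2% into the stretch of the path in which the bonds change, the electronic energy at B3LYP-D3(BJ)/def2-SVP in the gas phase stands at 1.4 kcal/mol above the complex of the two partners; C3-C7 is 2.69 Å long (bond order 0.07), O5-C4 is 2.60 Å long (0.08).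

Where does the transition state lie? The transition state comes at 35% of the stretch of the path in which the bonds change. How far have the bond changes come there? Judged by how far the bond changes have come at the transition state, 24% on average (under 40% early, over 60% late), the transition state is early; the per cent of the stretch says where it lies on the way, which is another measure. And how high is it? In the calculation the climb comes out as a 3.8 kcal/mol barrier in electronic energy above the complex of the two partners at B3LYP-D3(BJ)/def2-SVP in the gas phase. Beside it stands a 5.4 kcal/mol barrier in electronic energy above the complex of the two partners at ωB97M-V/def2-TZVP//B3LYP-D3(BJ)/def2-SVP in the gas phase.

Which of the two new bonds has come further at that saddle point? At the transition state, O5-C4 and C3-C7 are about equally far along. And over the whole stretch, do they change at once, or one after the other? Along the path O5-C4 and C3-C7 change together. At what share of the stretch does each reach its halfway mark? O5-C4 reaches half of its change at 55% of the stretch of the path in which the bonds change, and C3-C7 reaches half of its change at 57% of that stretch. The path has a single stage.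

Now return to C3-C7 and O5-C4 at a new point. 74% into the stretch of the path in which the bonds change, the electronic energy at B3LYP-D3(BJ)/def2-SVP in the gas phase stands at 13.0 kcal/mol below the complex of the two partners; C3-C7 is 1.86 Å long (bond order 0.70), O5-C4 is 1.80 Å long (0.71). At 74% of that stretch the path is not yet at its end: the energy there lies 33.3 kcal/mol above the minimum at the product end of the path. For the step as drawn, the calculation finds a reaction energy in electronic energy between the minima at the two ends of the path at B3LYP-D3(BJ)/def2-SVP in the gas phase that comes to -46.3 kcal/mol.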